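`FC(F)(F)[C:2]#[N+:8][O-:7].O=C[C:4](Cl)=[CH2:5]`

Five atoms make up the ring in which the bonds change, C2, N8, O7, C5 and C4, and the reaction as drawn is `FC(F)(F)[C:2]#[N+:8][O-:7].O=C[C:4](Cl)=[CH2:5]>>O=C[C@@:4]1(Cl)[C:2](C(F)(F)F)=[N:8][O:7][CH2:5]1`. As drawn, from left to right, this step is a 1,3-dipolar cycloaddition of a nitrile oxide to an alkene. The nitrile oxide is `[O-:7][N+:8]#[C:2]C(F)(F)F`, a small molecule in which C2 is triple-bonded to N8, N8 carries a formal positive charge and O7 carries a formal negative charge. A trifluoromethyl group stands on C2. The alkene is `[CH2:5]=[C:4](Cl)C=O`, with its double bond between C4 and C5. C4 bears a chlorine atom and an aldehyde group, while C5 is a bare methylene end. The product is `O=C[C@:4]1(Cl)[CH2:5][O:7][N:8]=[C:2]1C(F)(F)F`, one neutral molecule built on a ring of carbon, nitrogen and oxygen atoms. Two bonds form, both between the two starting molecules. The new bond C2-C4 joins the carbon end of the nitrile oxide to the substituted alkene carbon, and the new bond O7-C5 joins its oxygen end to the methylene end. C4-C5 drops to a single bond. C2-N8, a triple bond on the left, is a double bond on the right. The formal charges on N8 and O7 are gone on the product side. The trifluoromethyl group and the aldehyde group end up on neighbouring ring atoms, and C4 is a stereocentre, drawn as one of its two mirror forms. A reaction energy here is the product side's energy less the reactant side's, taken between the separate, relaxed molecules of the two sides; the geometries, the harmonic frequencies and the energies all come from one level, B3LYP-D3(BJ)/def2-SVP in the gas phase; throughout this class two molecules become one; 298.15 K, every species an ideal gas at 1 atm. This step's reaction energy is -43.7 kcal/mol in electronic energy and -25.7 kcal/mol in free energy: a correction of +18.0 kcal/mol. +15.4 kcal/mol is the entropy term by itself: two freely moving molecules have become one, which trades translation and rotation for vibration; beside the entropy term stands +2.6 kcal/mol of zero-point energy and thermal enthalpy. Leaving the class aside and counting all 22,021 computed steps in which two molecules become one, none larger than 28 non-hydrogen atoms, around a median of +18.1 kcal/mol, four in five of the corrections lie from +16.1 kcal/mol to +19.7 kcal/mol; a step of an unknown class can go by this: add 18.1 kcal/mol to its electronic reaction energy, give or take 2.0 kcal/mol. That count is mostly of cycloadditions, though, and a whole class of any kind can lie outside its margin, often at about 15 kcal/mol. The 1,539 steps counted for this class have their median correction at +17.3 kcal/mol, and four in five of the corrections lie between +15.4 kcal/mol and +18.5 kcal/mol; this step lies inside that range. To estimate the reaction energy in free energy of a further step of this class, add 17.3 kcal/mol to its electronic reaction energy and allow 1.9 kcal/mol (how far that range reaches from its median); both margins are on the correction between the two kinds of energy, neither on the level's own error. Worked on this step, the rule by the count of molecules gives -25.6 kcal/mol; computed: -25.7 kcal/mol; 0.1 kcal/mol apart, inside the count's margin of 2.0 kcal/mol. By the class's rule the estimate is -43.7 kcal/mol plus 17.3 kcal/mol, or -26.4 kcal/mol: a gap of 0.7 kcal/mol to the computed -25.7 kcal/mol, inside that rule's margin of 1.9 kcal/mol; on this step the rule by the count of molecules is the closer of the two.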